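In the reaction drawn as `COC(=O)[N-:2]/[N+:7](C)=[N:8]/C.N#C[C:4](C#N)=[CH2:1]>>COC(=O)[N:2]1[N:7](C)[N:8](C)[C:4](C#N)(C#N)[CH2:1]1`, the methoxycarbonyl group stands on N2, the end nitrogen that carries the formal negative charge in `C/[N:8]=[N+:7](\C)[N-:2]C(=O)OC`. The ethyl member has `CC[N-:2]/[N+:7](C)=[N:8]/C` in its place, with an ethyl group on N2 and every other atom as before. In both, N7 carries a methyl group and the formal positive charge, and N8 carries a methyl group. The partner in both is `[CH2:1]=[C:4](C#N)C#N`, with two cyano groups on C4 and a methylene end at C1. Two bonds form, N8-C4 and N2-C1, and a ring of five atoms closes. N8-N7 drops to a single bond, and C4-C1 does too. The group that varies is therefore attached directly to an atom that gains a bond, and this is a change at a reacting atom and not a remote one.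

Three questions stand open. What does this one exchange do to the barrier? Does its effect show at the new bond on N2 alone, or at the other new bond as well? Where does each step end?

Unless something else is named, barriers are counted from the separated molecules and given in electronic energy, in the gas phase, at ωB97M-V/def2-TZVP//B3LYP-D3(BJ)/def2-SVP. In the calculation, going from the methoxycarbonyl member to the ethyl member raises the barrier in electronic energy above the separated molecules at ωB97M-V/def2-TZVP//B3LYP-D3(BJ)/def2-SVP in the gas phase by 11.3 kcal/mol, from -6.0 kcal/mol to 5.3 kcal/mol.

The transition states come next. Bond orders are Wiberg bond orders in the IAO basis, at B3LYP-D3(BJ)/def2-SVP. The bond to examine is N2-C1, on the atom that carries the group. How does it stand against N8-C4 in each member? The methoxycarbonyl member answers for itself: at the transition state of the methoxycarbonyl member, N2-C1 is further along than N8-C4. The ethyl member has its own answer: at the transition state of the ethyl member, N8-C4 is less advanced than N2-C1. Along the path, the transition state is early in both members. How do the two compare in the progress of these bonds and in how evenly they change? Set side by side, the two members are about the same in the mean share of their change in bond order that the two forming bonds have made, the share of its change in bond order that N8-C4 has made, the share of its change in bond order that N2-C1 has made and the synchronicity, all at the transition state.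

Where does each step end? The reaction energy in electronic energy between the separate, relaxed molecules of the two sides at ωB97M-V/def2-TZVP//B3LYP-D3(BJ)/def2-SVP in the gas phase for the ethyl member, -32.5 kcal/mol, is higher than that for the methoxycarbonyl member, -41.8 kcal/mol. A second pair of barriers stands beside these: the barrier in electronic energy above the separated molecules at B3LYP-D3(BJ)/def2-SVP in the gas phase for the ethyl member, 0.5 kcal/mol, is higher than that for the methoxycarbonyl member, -12.2 kcal/mol.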